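How do the bonds change in the step `O=[C:8]=[C:2](Cl)Cl.CC(C)([N+](=O)[O-])[C:4]#[CH:6]>>CC(C)([N+](=O)[O-])[C:4]1=[CH:6][C:2](Cl)(Cl)[C:8]1=O`, and how high is its barrier?

Two chlorine atoms sit on C2, and C8, bonded to C2, carries the oxygen as the ketene carbonyl carbon. C6 carries a hydrogen, and C4 is attached to a carbon bearing two methyl groups and the nitro group. Partner A is `O=[C:8]=[C:2](Cl)Cl`, which bears C2 and C8, and partner B is `[CH:6]#[C:4]C(C)(C)[N+](=O)[O-]`, which bears C4 and C6.

The step drawn here, read from left to right, is a [2+2] cycloaddition of a ketene with an alkyne to a cyclobutenone.

Two bonds form: C2-C6 and C8-C4. In the same step C2-C8 drops to a single bond, and C4-C6 is drawn triple in partner B and double in the product. The product contains a four-membered ring with a ketone group. Do C2-C6 and C8-C4 advance at the same pace, and which partner gives electrons?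

Bond orders are Wiberg bond orders in the IAO basis and charges are IAO charges, at B3LYP-D3(BJ)/def2-SVP. The saddle point has lengths of 2.85 Å for C2-C6 and 1.83 Å for C8-C4 at the transition state. The forming bonds carry C2-C6 with a bond order of 0.11 and C8-C4 with a bond order of 0.45. The two multiple bonds of the partners carry C2-C8 with a bond order of 1.46 and C4-C6 with a bond order of 2.38. C8-C4 is further along than C2-C6 at the transition state: C8-C4 has made 45% of its change in bond order at the transition state, whereas C2-C6 has made 10% of its change in bond order. The motion across the saddle point has a single imaginary frequency of 255i cm-1, and in that motion C8-C4 makes up 100% of the stretching of the two forming bonds in the imaginary mode.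

Where between reactant and product does this structure lie? On average the two forming bonds stand at 28% of their change in bond order at the transition state, and the saddle point is early. As for the electrons, partner B has given up 0.27 e of charge at the transition state, and partner A has taken up 0.27 e of charge at the transition state.

What does it cost to bend each partner into shape? For the energies, unless the sentence names something else, read every energy as electronic energy at ωB97M-V/def2-TZVP on geometries from B3LYP-D3(BJ)/def2-SVP in the gas phase and every barrier as measured from the complex of the two partners. The electronic distortion energy of partner B at B3LYP-D3(BJ)/def2-SVP in the gas phase, 6.7 kcal/mol, is smaller than that of partner A, 23.6 kcal/mol. Against this cost stands an electronic interaction energy of -19.1 kcal/mol between the two distorted partners at the transition state at B3LYP-D3(BJ)/def2-SVP in the gas phase.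

How high is the step? The calculation gives a barrier of 21.4 kcal/mol in electronic energy above the complex of the two partners at ωB97M-V/def2-TZVP//B3LYP-D3(BJ)/def2-SVP in the gas phase. And where does the step end? The path closes with a reaction energy of -53.8 kcal/mol in electronic energy between the minima at the two ends of the path at ωB97M-V/def2-TZVP//B3LYP-D3(BJ)/def2-SVP in the gas phase.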